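`C/[CH:3]=[N+:4](/C)[O-:9].Fc1ccc([C:6](c2ccccc2)=[S:5])cc1`

A methyl group sits on C3 and another on N4 of one reactant, and a phenyl ring and a para-fluorophenyl ring sit on C6 of the other, in the reaction `C/[CH:3]=[N+:4](/C)[O-:9].Fc1ccc([C:6](c2ccccc2)=[S:5])cc1>>C[C@@H:3]1[N:4](C)[O:9][C@@:6](c2ccccc2)(c2ccc(F)cc2)[S:5]1`. As drawn, from left to right, this step is a 1,3-dipolar cycloaddition of a nitrone to a thiocarbonyl group. The other way round in which these two partners could join is not computed here, so this calculation says nothing on which way round is preferred. The left side holds two separate molecules, each neutral overall. In the nitrone `C/[CH:3]=[N+:4](/C)[O-:9]`, C3 is joined to N4 by a double bond, N4 bears a formal positive charge, and O9, singly bonded to N4, bears a formal negative charge. In the other molecule, `Fc1ccc([C:6](c2ccccc2)=[S:5])cc1`, the thiocarbonyl group is the double bond S5-C6, and S5 is a terminal atom with no further substituent. The right side holds one molecule, `C[C@@H:3]1[N:4](C)[O:9][C@@:6](c2ccccc2)(c2ccc(F)cc2)[S:5]1`, and it carries no formal charges. C3-S5 forms between the carbon end of the nitrone's double bond and the sulfur atom. O9-C6 forms between the nitrone oxygen and the thiocarbonyl carbon. C3-N4 drops to a single bond, and S5-C6 drops to a single bond. No atom leaves. The product's ring has five members, which run C3, N4, O9, C6 and S5 and back to C3. S5 and O9 each have one neighbour on the left and two on the right. C3 and C6 each have three neighbours on the left and four on the right, and each is a stereocentre in the product as drawn. In this class two molecules become one; a single level serves throughout, B3LYP-D3(BJ)/def2-SVP in the gas phase, for geometries and harmonic frequencies too; both reaction energies are differences between the separate, relaxed molecules of the two sides, product side less reactant side. This step has an electronic reaction energy of -20.1 kcal/mol; with zero-point energy it stands at -17.6 kcal/mol: a correction of +2.5 kcal/mol. Every vibration keeps some energy even at absolute zero, its zero-point energy; where two molecules join, part of their translation and rotation turns into new vibrations, which add to the product side's zero-point energy. For the 22,029 computed steps of whatever class in which two molecules become one, the largest with 28 non-hydrogen atoms, +4.5 kcal/mol is the median correction, and from +3.4 kcal/mol to +5.6 kcal/mol lie four in five; without a class to go by, the estimate is the electronic reaction energy plus 4.5 kcal/mol, give or take 1.1 kcal/mol. That count is mostly of cycloadditions, though, and a whole class of any kind can lie outside its margin. In this one class 40 steps are counted: median correction +3.5 kcal/mol, four fifths of them between +2.9 kcal/mol and +4.0 kcal/mol; this step's own correction lies under that range. The reaction energy with zero-point energy of a further step of this class is estimated by its electronic reaction energy plus 3.5 kcal/mol, the margin being 0.6 kcal/mol (how far that range reaches from its median); the two margins come from how far the corrections scatter; the error of the level itself is in neither. Worked on this step, the rule by the count of molecules gives -15.6 kcal/mol; computed: -17.6 kcal/mol; 2.0 kcal/mol apart, outside the count's margin of 1.1 kcal/mol. With the class's median instead, -20.1 kcal/mol plus 3.5 kcal/mol makes -16.6 kcal/mol, 1.0 kcal/mol away from the computed -17.6 kcal/mol, outside the class's margin of 0.6 kcal/mol; on this step the class's rule is the closer of the two.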